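Which bonds have to break in `COC(=O)C[C:3]1([Br:9])[N:5]=[N:2]1>>COC(=O)C[C:3][Br:9].[N:5]#[N:2]`, and how high is the barrier of this step? C3-N5 and C3-N2 have to break, and these two bonds join C3 to the two ring nitrogen atoms. The step drawn here, read from left to right, is a loss of dinitrogen from a diazirine to a carbene. The reactant `COC(=O)C[C:3]1([Br:9])[N:5]=[N:2]1` is a three-membered ring of C3, N5 and N2, with a double bond between the two nitrogen atoms. C3 is the one ring carbon and carries two substituents outside the ring: the bromine atom Br9 and a methylene group, which links it to the carbonyl carbon of a methyl ester. N5 and N2 leave as one molecule, `[N:5]#[N:2]`, in which N5-N2 rises to a triple bond. C3, in the carbene `COC(=O)C[C:3][Br:9]`, now bears Br9 and the methylene carbon, and its ring is gone. Counted from the reactant at its lowest located minimum: electronic energies, gas phase, geometries from B3LYP-D3(BJ)/def2-SVP throughout. 34.6 kcal/mol at B3LYP-D3(BJ)/def2-SVP, 29.9 kcal/mol at B3LYP-D3(BJ)/def2-TZVP: this step's barrier moves by -4.7 kcal/mol between the two. The median move among 106 steps of its class computed alike is -4.2 kcal/mol; the middle eight tenths reach from -5.3 kcal/mol to -3.4 kcal/mol: this step lies inside that span. The barrier at B3LYP-D3(BJ)/def2-TZVP of a next step computed alike is estimated by its barrier at B3LYP-D3(BJ)/def2-SVP with the class's median added, give or take 1.1 kcal/mol: of the steps counted, eight of ten or more bear that out. Taken as it is, this step's barrier at B3LYP-D3(BJ)/def2-SVP misses the one at B3LYP-D3(BJ)/def2-TZVP by 4.7 kcal/mol; the sum with the median, 30.4 kcal/mol, is 0.5 kcal/mol off, within the allowance. This step is one of the 106 steps counted.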